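In `Brc1ccc([C:4]#[N+:6][CH2-:2])cc1.CN(C)[C:8]#[N:9]>>CN(C)[C:8]1=[N:9][CH2:2][N:6]=[C:4]1c1ccc(Br)cc1` a phenyl ring with a para bromine sits on C4 and a dimethylamino group sits on C8 through its nitrogen. As drawn, from left to right, this step is a 1,3-dipolar cycloaddition of a nitrile ylide to a cyano group. The ylide `[CH2-:2][N+:6]#[C:4]c1ccc(Br)cc1` is a chain of three atoms: C4 is triple-bonded to N6, N6 carries the formal plus charge, and N6 is single-bonded to C2, a methylene end with two hydrogens and the formal minus charge. Its partner `CN(C)[C:8]#[N:9]` has C8 triple-bonded to N9, and N9 is a terminal nitrogen with no substituent. Two bonds form between the molecules. C4-C8 forms, joining the aryl-bearing end of the ylide to the cyano carbon. C2-N9 forms, joining the methylene end to the cyano nitrogen. C8-N9 drops to a double bond, and the ylide's carbon-nitrogen triple bond is drawn double as well. The product `CN(C)[C:8]1=[N:9][CH2:2][N:6]=[C:4]1c1ccc(Br)cc1` carries no formal charges and has a new five-membered ring made of C4, C8, N9, C2 and N6. In that ring, C2 is a methylene between the two nitrogens, C4 bears the aryl ring and C8 bears the dimethylamino group. Electronic energies in the gas phase, barriers from the separated molecules; both levels on geometries from B3LYP-D3(BJ)/def2-SVP. This step's barrier reads 8.7 kcal/mol at B3LYP-D3(BJ)/def2-SVP and 9.9 kcal/mol at ωB97M-V/def2-TZVP, a move by +1.2 kcal/mol. The median move among 34 steps of its class computed alike is +2.5 kcal/mol; between +1.9 kcal/mol and +3.0 kcal/mol fall eight of ten moves: this step lies under the lower end of that span. Take the barrier at B3LYP-D3(BJ)/def2-SVP of a next step computed alike and add the median of its class; the barrier at ωB97M-V/def2-TZVP should lie within 0.6 kcal/mol of that: in the class itself that held for eight of ten or more of the steps. Before anything is added, this step's two barriers stand 1.2 kcal/mol apart; the median puts the sum at 11.2 kcal/mol, a distance of 1.3 kcal/mol: outside the allowance; for this one step adding the median widens the miss. None of the 34 steps counted is this step.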